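`C[Si:3](C)(C)[CH2:7][C:8](c1ccc(Cl)cc1)=[O:1]>>C[Si:3](C)(C)[O:1][C:8](c1ccc(Cl)cc1)=[CH2:7]`

`C[Si:3](C)(C)[CH2:7][C:8](C1CC1)=[O:1]>>C[Si:3](C)(C)[O:1][C:8](C1CC1)=[CH2:7]`

One class holds both reactions shown: taken from left to right as drawn, either one is a 1,3-shift of a silyl group from carbon to oxygen.

One change separates the two structures: the group on C8, a para-chlorinated benzene ring in the 4-chlorophenyl member, a three-membered carbon ring in the cyclopropyl member. Note to self: read each side as drawn. On the left-hand side of either reaction stands a ketone: C8 is double-bonded to O1 and single-bonded to C7, a methylene carbon that carries the trimethylsilyl group through Si3. On the right-hand side stands a silyl enol ether: Si3 is bonded to O1, O1 to C8, and C7 is a terminal methylene end double-bonded to C8. Bond changes, told once for both members: Si3-O1 forms, and Si3-C7 breaks. C7-C8 rises to a double bond, and C8-O1 drops to a single bond. Now the changed group: on both sides it is bonded directly to C8, an atom whose bonds change, and C7 and O1 are the neighbours of C8. Si3 stands two bonds from C8 on each side. In the 4-chlorophenyl member the chlorine is further off, on the ring carbon opposite the one bonded to C8.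

The structures of reactants and products were optimised once, at B3LYP-D3(BJ)/def2-SVP, and both levels use them; both reaction energies are defined alike: the difference between the reactant and the product, each at its lowest located minimum, with the left-hand side subtracted; a difference of 1.0 kcal/mol or less is too close to call; above that, the lower reaction energy is the more negative or less positive one; what is compared throughout is the electronic reaction energy in the gas phase.

The 4-chlorophenyl member's reaction energy at B3LYP-D3(BJ)/def2-SVP amounts to -6.5 kcal/mol, the cyclopropyl member's to -5.8 kcal/mol, 0.7 kcal/mol from each other: no lower member is named.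

At ωB97M-V/def2-TZVP the 4-chlorophenyl member shows a reaction energy of -9.0 kcal/mol, the cyclopropyl member one of -7.4 kcal/mol; the difference comes to 1.6 kcal/mol, and the lower value belongs to the 4-chlorophenyl member.

The difference, the cyclopropyl member's reaction energy less the 4-chlorophenyl member's, is itself a reaction energy: that of a formal exchange, the cyclopropyl member's reaction run forwards and the 4-chlorophenyl member's run backwards.

On going from B3LYP-D3(BJ)/def2-SVP to ωB97M-V/def2-TZVP the reaction energy of the 4-chlorophenyl member shifts by -2.5 kcal/mol, the one of the cyclopropyl member by -1.6 kcal/mol; that takes the difference from +0.7 kcal/mol to +1.6 kcal/mol: a change of 0.9 kcal/mol.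

For 196 counted pairs from 185 reactions of the class, by size, reaction energies shift by 1.6 kcal/mol in the median and differences change by 0.6 kcal/mol; eight in ten differences change by no more than 1.2 kcal/mol; a lower member can be named at B3LYP-D3(BJ)/def2-SVP in 145 pairs: at ωB97M-V/def2-TZVP the same member is lower in 129, the other in none, and the call is too close in 16; this pair is one of the pairs counted for the class.

If a pair is a new one of this class, the difference at ωB97M-V/def2-TZVP can be put equal to the one at B3LYP-D3(BJ)/def2-SVP, a rule that is off by 1.2 kcal/mol or less eight times out of ten; in 129 of the 145 ranked pairs the lower member stays the same; a difference changes by 0.6 kcal/mol in the median, a reaction energy on its own shifts by 1.6 kcal/mol: at least twice as much; the 1.2 kcal/mol reflects how the differences scatter, not how accurate either level is.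

Carried over unchanged, this pair's difference would be off by 0.9 kcal/mol, within the 1.2 kcal/mol allowed; and a ranking is possible at ωB97M-V/def2-TZVP (the 4-chlorophenyl member lower) but not at B3LYP-D3(BJ)/def2-SVP.

How often such an estimate holds was counted on some computed cases of the class; for further cases it may hold less often.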